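As drawn, `Br[C:8]([CH:6]=[CH2:2])=[CH2:9].CC/[CH:7]=[N:3]/C>>CC[C@H:7]1[CH2:2][CH:6]=[C:8](Br)[CH2:9][N:3]1C` and `O=C[C:8]([CH:6]=[CH2:2])=[CH2:9].CC/[CH:7]=[N:3]/C>>CC[C@@H:7]1[CH2:2][CH:6]=[C:8](C=O)[CH2:9][N:3]1C` differ in one group. The imine carbon C7 carries an ethyl group and the imine nitrogen N3 carries a methyl group in both. C2 and C9 are the two methylene ends of the diene, and the new bonds C2-C7 and C9-N3 close a ring of six atoms. C7-N3 drops to a single bond, C2-C6 and C8-C9 drop to single bonds, and C6-C8 rises to a double bond. The one change sits on C8: a bromine atom in the bromo member, a formyl group in the formyl member. C8 forms neither new bond. It stands next to C9, an atom that gains a bond to nitrogen.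

The forecaster reasoned that the imine would want an electron-rich diene. It argued that bromine would give some density back to the diene. The forecaster judged that the formyl group would pull density out of the diene and widen the frontier gap with the imine. The forecaster expected the bromo member to have the lower barrier, and it guessed a size for the gap.

Here the level is ωB97M-V/def2-TZVP//B3LYP-D3(BJ)/def2-SVP in the gas phase, energies are told in electronic energy and a barrier is measured from the separated molecules, save where something else is named. The blind forecast that the bromo member would have the lower barrier does not hold: the barrier in electronic energy above the separated molecules at ωB97M-V/def2-TZVP//B3LYP-D3(BJ)/def2-SVP in the gas phase for the formyl member, 14.4 kcal/mol, is lower than that for the bromo member, 23.5 kcal/mol. On the size of the gap, the blind forecast of 3.0 kcal/mol for the gap by which the bromo member would lie below the other, both barriers taken in electronic energy above the separated molecules at ωB97M-V/def2-TZVP//B3LYP-D3(BJ)/def2-SVP in the gas phase, came out 12.1 kcal/mol too large. In the calculation, the barrier in electronic energy above the separated molecules at ωB97M-V/def2-TZVP//B3LYP-D3(BJ)/def2-SVP in the gas phase of the formyl member lies 9.1 kcal/mol below that of the bromo member.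

Each transition state can now be taken bond by bond, and bond orders are Wiberg bond orders in the IAO basis, at B3LYP-D3(BJ)/def2-SVP. The bond to ask about next is C9-N3, whose carbon neighbours C8. The share of its change in bond order that C9-N3 has made at the transition state of the bromo member, 50%, and that at the transition state of the formyl member, 51%, are about the same. The other forming bond, C2-C7, joins the methylene end C2 to the imine carbon C7. The share of its change in bond order that C2-C7 has made at the transition state of the formyl member, 9%, is smaller than that at the transition state of the bromo member, 23%. Within each member, C9-N3 is further along than C2-C7 at the transition state of the bromo member, and at the transition state of the formyl member, C2-C7 is less advanced than C9-N3. The mean share of their change in bond order that the two forming bonds have made at the transition state of the formyl member, 30%, is smaller than that at the transition state of the bromo member, 36%.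

How evenly do the two bonds change? The synchronicity at the transition state of the bromo member, 0.63, is larger than that at the transition state of the formyl member, 0.30. The transition state is early in both members. The step ends in the six-membered ring, and the reaction energy in electronic energy between the separate, relaxed molecules of the two sides at ωB97M-V/def2-TZVP//B3LYP-D3(BJ)/def2-SVP in the gas phase for the formyl member, -36.6 kcal/mol, is lower than that for the bromo member, -34.1 kcal/mol. A second pair of barriers comes from the calculation: the barrier in electronic energy above the separated molecules at B3LYP-D3(BJ)/def2-SVP in the gas phase for the formyl member, 8.8 kcal/mol, is lower than that for the bromo member, 17.6 kcal/mol.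

Does the share of change in C2-C7 at the transition state go along with the barrier here?

In this pair the lower barrier in electronic energy above the separated molecules at ωB97M-V/def2-TZVP//B3LYP-D3(BJ)/def2-SVP in the gas phase goes with the smaller share of its change in bond order that C2-C7 has made at the transition state.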